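`CC(C)[C@@H:2]1[C:6](=O)[CH:3]=[C:5]1Cl`

The bonds to track are C6-C2, C6-C3, C5-C2 and C3-C5, all labelled in `CC(C)[C@@H:2]1[C:6](=O)[CH:3]=[C:5]1Cl>>CC(C)/[CH:2]=[C:5](\Cl)[CH:3]=[C:6]=O`. The step drawn here, read from left to right, is an electrocyclic ring opening of a cyclobutenone to a vinylketene.

Start with the reactant, `CC(C)[C@@H:2]1[C:6](=O)[CH:3]=[C:5]1Cl`. Its ring has four atoms, running C2, C6, C3, C5 and back to C2. C2 is the one stereocentre of the molecule: it bears a hydrogen and an isopropyl group, and its two ring bonds go to C6 and C5. C6 is the carbonyl carbon of the ring, doubly bonded to an oxygen that carries no label and singly bonded to C2 and C3. C3 bears one hydrogen, with a single bond to C6 and the ring double bond to C5. C5 bears the chlorine and no hydrogen, so its three neighbours are C3, C2 and that chlorine.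

Now the changes. C6-C2 breaks, and this is the one bond lost outright. No bond forms between atoms that were apart in the reactant. C6-C3 rises to a double bond. C5-C2 rises to a double bond. C3-C5 drops to a single bond. Each of the four ring atoms stands on exactly two of these bonds, and the isopropyl group, the chlorine and the two hydrogens stay on the atoms that bore them.

The product is the open chain `CC(C)/[CH:2]=[C:5](\Cl)[CH:3]=[C:6]=O`. What is new in it: C6 bears two double bonds, one to C3 and one to its oxygen, and C2 has stopped being a stereocentre, with a double bond to C5. As drawn, the isopropyl group and the chlorine stand cis across that double bond.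

Both barriers count from the minimum at the reactant end of the path, at B3LYP-D3(BJ)/def2-SVP in the gas phase, with geometries and harmonic frequencies of that level; in this class one molecule passes through the saddle point. Vibrations keep half a quantum each even at absolute zero: the zero-point energy; its change on the way to the saddle point goes into the barrier. The barrier goes from 23.3 kcal/mol in electronic energy to 21.5 kcal/mol with zero-point energy: by -1.8 kcal/mol. Over 96 counted reactions of the class: a median of -1.6 kcal/mol, -1.8 kcal/mol to -1.4 kcal/mol for four in five. For a further reaction of the class: its electronic barrier less 1.6 kcal/mol, margin 0.2 kcal/mol: enough in at least four of five counted reactions. 23.3 kcal/mol less 1.6 kcal/mol leaves 21.7 kcal/mol; computed: 21.5 kcal/mol; the gap, 0.2 kcal/mol, lies inside the margin.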